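Student: When somebody quotes "the barrier" of this cycloaddition, which number is meant?

Tutor: Let us begin with the molecules, `CC[C:6](C)=[N+:1]=[N-:5]` and `[CH2:8]=[CH:9]OC(C)=O`. In the diazo compound, C6 bears an ethyl and a methyl group and is joined to N1, which carries the terminal nitrogen N5. In the alkene, C9 bears the acetoxy oxygen and C8 is a plain methylene end. C6-C8 forms and N5-C9 forms, which closes the five-membered ring of `CC[C@]1(C)C[C@H](OC(C)=O)N=N1`.

A forecaster who saw only these structures reasoned that the two alkyl groups would make C6 the nucleophilic end of the dipole. It reasoned that the acetoxy group would leave the alkene only mildly activated, so that the orbital match should be unremarkable. The barrier was therefore expected in the usual range for weakly polarised alkenes, and the forecaster thought that the two alkyl groups on C6 would add something on top. For the reaction energy, the forecaster argued that trading two pi bonds for two sigma bonds should release much energy, and it thought that giving up the enol ester double bond would take back a small part.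

Now an energy is needed, and with it a convention: what follows is electronic energy at ωB97M-V/def2-TZVP on geometries from B3LYP-D3(BJ)/def2-SVP in the gas phase wherever nothing else is named, with each barrier counted from the separated molecules. For the saddle point the calculation finds a barrier of 11.2 kcal/mol in electronic energy above the separated molecules at ωB97M-V/def2-TZVP//B3LYP-D3(BJ)/def2-SVP in the gas phase. On that height, the blind forecast of 16.0 kcal/mol for the barrier in electronic energy above the separated molecules at ωB97M-V/def2-TZVP//B3LYP-D3(BJ)/def2-SVP in the gas phase came out 4.8 kcal/mol too high. The two sides of the reaction are separated by a reaction energy in electronic energy between the separate, relaxed molecules of the two sides at ωB97M-V/def2-TZVP//B3LYP-D3(BJ)/def2-SVP in the gas phase that comes to -43.7 kcal/mol. The blind forecast of -36.0 kcal/mol for the reaction energy in electronic energy between the separate, relaxed molecules of the two sides at ωB97M-V/def2-TZVP//B3LYP-D3(BJ)/def2-SVP in the gas phase came out 7.7 kcal/mol too high.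

The same saddle point carries other numbers too. With the vibrations counted in, going from electronic energy to electronic energy with zero-point energy at B3LYP-D3(BJ)/def2-SVP in the gas phase raises the barrier, counted from the separated molecules, by 1.5 kcal/mol. As for the thermal terms, going from electronic energy to enthalpy at B3LYP-D3(BJ)/def2-SVP in the gas phase moves the barrier, counted from the separated molecules, by 0.6 kcal/mol, which counts as about the same. The next kind is the free energy: going from electronic energy to free energy (harmonic, 1 atm) at B3LYP-D3(BJ)/def2-SVP in the gas phase raises the barrier, counted from the separated molecules, by 15.1 kcal/mol. Treating the low modes after Grimme gives a barrier of 26.8 kcal/mol in free energy (low modes after Grimme, 1 atm) above the separated molecules at ωB97M-V/def2-TZVP//B3LYP-D3(BJ)/def2-SVP in the gas phase. One choice is left, the standard state. The standard state of a free energy for dissolved species is a fixed reference concentration of one mole per litre for every species, in place of the reference pressure used for a gas. Referred to that concentration, this step has a barrier of 24.4 kcal/mol in free energy (harmonic, 1 M) above the separated molecules at ωB97M-V/def2-TZVP//B3LYP-D3(BJ)/def2-SVP in the gas phase.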